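Put yourself in the seat of somebody who has only the drawings. The first thought, the forecaster reasoned, should be that a formyl group migrates while a small ring closes. Here is the reactant, `C/[C:1](N)=[N:5]/C[CH:6](C)[CH:2]=O`, and here is the product, `C[C:1](N)([N:5]1C[CH:6]1C)[CH:2]=O`. Read the labels with me. C1 is the carbon that carries a methyl group and an amino group and is doubly bonded to N5. From N5 a methylene group leads on to C6, and C6 carries a methyl group and the formyl carbon C2. What has to happen? C1-C2 forms, C6-N5 forms, and C6-C2 breaks. In the product N5, the methylene carbon and C6 make a ring of three atoms, and C1 has four single bonds.

How did the reasoning go on from there? The forecaster argued that the amidine unit would give up its conjugation and that a three-membered ring would have to be paid for. It reasoned that the migrating carbon would have to bridge between C6 and C1 in a cramped arrangement, so a costly passage was expected. The forecaster thought that a formyl group should migrate with greater ease than a plain alkyl group because its pi system could interact with both ends, and that this would keep the barrier from being extreme. The forecaster judged that the step should cost energy overall. From that it inferred that the transition state would be late. The forecaster pictured the migrating carbon as closer to C1 than to C6, so the new bond was expected to be the shorter of the two.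

Now to the calculation, and geometry comes before energy. The reacting atoms C1, C2, C6 and N5 form a ring of four atoms at the saddle point, and the path runs in one stage. Where does the formyl carbon sit on its way across? The optimised saddle point has C1-C2 at 1.74 Å at the transition state. On this distance, the forecast of 2.05 Å for C1-C2 came out 0.31 Å too long. For scale, the finished bond is C1-C2 at 1.54 Å at the product end of the path. Turn to the bond that the formyl carbon is leaving. It starts as C6-C2 at 1.51 Å at the reactant end of the path, and the saddle point shows C6-C2 at 1.95 Å at the transition state. The forecast of 2.15 Å for C6-C2 came out 0.20 Å too long. The ring closure is found as C6-N5 at 1.96 Å.

Which motion carries the molecule over the top? The saddle point has a single imaginary frequency of 1048i cm-1. Within that mode, C6-C2 makes up 48% of the stretching of the three forming and breaking bonds in the imaginary mode, and C1-C2 makes up 44% of the stretching of the three forming and breaking bonds in the imaginary mode. As for the nitrogen, C6-N5 makes up 9% of the stretching of the three forming and breaking bonds in the imaginary mode.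

How high is the top? A word on conventions: the level is B3LYP-D3(BJ)/def2-SVP in the gas phase and the energies are given in electronic energy, unless something else is named; a barrier is counted from the minimum at the reactant end of the path. The computed path ends with a reaction energy of 27.8 kcal/mol in electronic energy between the minima at the two ends of the path at B3LYP-D3(BJ)/def2-SVP in the gas phase. The climb comes out as a barrier in electronic energy above the minimum at the reactant end of the path at B3LYP-D3(BJ)/def2-SVP in the gas phase that comes to 97.7 kcal/mol. Against that figure, the blind forecast of 58.0 kcal/mol for the barrier in electronic energy above the minimum at the reactant end of the path at B3LYP-D3(BJ)/def2-SVP in the gas phase came out 39.7 kcal/mol too low.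

What remains is the question of how far the bonds have come at the saddle point. You need one definition here: the bond orders are of Wiberg's kind, in the IAO basis and the charges are IAO charges. Take the bonds one at a time. C1-C2 has made 67% of its change in bond order at the transition state. C6-C2 has made 46% of its change in bond order. C6-N5 has made 30% of its change in bond order. Over all of them, the three forming and breaking bonds have made 48% of their change in bond order on average. The place of the saddle point on the path: the blind forecast that the transition state would be late does not hold: the saddle point is central.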